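The question is how high the barrier of the step `C[S@@:8](=[O:5])[S:1][CH2:6]c1ccc(C#N)cc1>>C[S:8][OH:5].N#Cc1ccc([CH:6]=[S:1])cc1` stands, and where this step lies among those of its class. In the reactant `C[S@@:8](=[O:5])[S:1][CH2:6]c1ccc(C#N)cc1`, S8 carries a methyl group, a double bond to O5 and a single bond to S1, and it is a stereocentre as drawn. S1 links S8 to C6, a methylene carbon that bears H6, a second hydrogen and a benzene ring with a cyano group para to C6. The step drawn here, read from left to right, is a syn elimination of a thiosulfinate over five centres, giving a thiocarbonyl compound and a sulfenic acid. The atoms H6, C6, S1, S8 and O5 lie in a chain, with H6 and O5 at its two ends. At the saddle point these five reacting atoms form a ring. The H6-C6 and S1-S8 bonds break. H6-O5 forms and S8-O5 drops to a single bond, giving the sulfenic acid `C[S:8][OH:5]`, in which S8 now bears the methyl group and O5. C6-S1 rises to a double bond in the thiocarbonyl compound `N#Cc1ccc([CH:6]=[S:1])cc1`, in which C6 now bears one hydrogen and the ring. Electronic energies in the gas phase, barriers from the reactant at its lowest located minimum; both levels on geometries from B3LYP-D3(BJ)/def2-SVP. This step's barrier is 13.3 kcal/mol at B3LYP/def2-SVP and 14.4 kcal/mol at B3LYP-D3(BJ)/def2-SVP: it moves by +1.1 kcal/mol. Of its class 96 steps are computed alike: for them that move has a median of +0.7 kcal/mol, and eight of ten lie between +0.1 kcal/mol and +1.9 kcal/mol: this step lies inside that span. The steps scatter around the class's median move, +0.7 kcal/mol, by more than its size, so mind the allowance first; for a next step computed alike, put the B3LYP-D3(BJ)/def2-SVP barrier at the B3LYP/def2-SVP barrier plus the class's median, allowance 1.2 kcal/mol: in eight of ten cases or more a counted step stayed within the allowance. The bare distance between this step's two barriers is 1.1 kcal/mol; with the median added the sum reads 14.0 kcal/mol and misses by 0.4 kcal/mol: within the allowance. This step is itself among the 96 steps counted. Oxidised sulfur needs a larger basis than def2-SVP. B3LYP-D3(BJ)/def2-SVP puts this step's barrier too low: on the same geometries ωB97M-V/def2-TZVP gives 24.5 kcal/mol.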